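The 2-thienyl member is drawn as `C/[N:4]=[N+:3](\C)[N-:2]C(=O)C(F)(F)F.c1csc([C:1]#[CH:7])c1>>C[N:4]1[N:3](C)[N:2](C(=O)C(F)(F)F)[C:1](c2cccs2)=[CH:7]1`, and the methoxymethyl member as `C/[N:4]=[N+:3](\C)[N-:2]C(=O)C(F)(F)F.COC[C:1]#[CH:7]>>COC[C:1]1=[CH:7][N:4](C)[N:3](C)[N:2]1C(=O)C(F)(F)F`.

The two reactions drawn here belong to one class: read from left to right, each is a 1,3-dipolar cycloaddition of an azimine to an alkyne.

Both reactions start from the same azimine, a chain of three nitrogens. N4 carries a methyl group and is double-bonded to N3. N3 carries the second methyl group and the formal positive charge, and N2 carries the formal negative charge and a trifluoroacetyl group. The partner in both reactions is a terminal alkyne: C7 is the end carbon with its hydrogen, C1 is the inner carbon, and a triple bond joins them.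

The bond changes are the same in both. N4-C7 forms and N2-C1 forms, so two new bonds tie the ends of the azimine chain to the two alkyne carbons. N4-N3 drops to a single bond, and C7-C1 ends up as a double bond. No bond breaks.

The one thing changed is the group on C1. In the 2-thienyl member it is a thiophene ring, five atoms including one sulfur, joined to C1 through the ring carbon next to the sulfur. In the methoxymethyl member it is a methylene carbon bonded to C1, with a methoxy group on that methylene. In each case the group sits directly on C1, an atom that gains a bond in the reaction.

Each product is a neutral five-membered ring of three nitrogens and two carbons, with methyl groups on N4 and N3, the trifluoroacetyl group on N2, the hydrogen on C7 and the changed group on C1, and a double bond between C1 and C7.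

The two barriers have the same kind of zero: the separated molecules; at 1.0 kcal/mol or less a gap counts as too close to call; the numbers compared are electronic energies in the gas phase; both levels use one set of geometries, optimised at B3LYP-D3(BJ)/def2-SVP.

The 2-thienyl member comes to a barrier of 5.0 kcal/mol at B3LYP-D3(BJ)/def2-SVP, the methoxymethyl member to one of 3.5 kcal/mol: the two lie 1.5 kcal/mol apart, and the methoxymethyl member has the lower barrier.

The barriers at ωB97M-V/def2-TZVP are 13.1 kcal/mol for the 2-thienyl member and 10.1 kcal/mol for the methoxymethyl member: the methoxymethyl member has the lower barrier, by 3.0 kcal/mol.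

Set against B3LYP-D3(BJ)/def2-SVP, ωB97M-V/def2-TZVP moves the 2-thienyl member's barrier by +8.1 kcal/mol and the methoxymethyl member's by +6.6 kcal/mol: the gap (the methoxymethyl member's barrier less the 2-thienyl member's) goes from -1.5 kcal/mol to -3.0 kcal/mol and so moves by 1.5 kcal/mol.

Across 354 counted pairs of 297 reactions in this class, by size, the median move is 6.0 kcal/mol for a barrier and 0.5 kcal/mol for a gap, and eight gaps of ten move by 1.6 kcal/mol or less; of the 213 pairs with a called gap at B3LYP-D3(BJ)/def2-SVP the order is the same at ωB97M-V/def2-TZVP for 187, the other way round for 1 and too close to call for 25; this pair is among those counted.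

Turning to a further pair of the class, carry the gap over from B3LYP-D3(BJ)/def2-SVP to ωB97M-V/def2-TZVP unchanged and allow 1.6 kcal/mol, which covers eight cases of ten; a barrier by itself moves by 6.0 kcal/mol in the median, at least twice as far as a gap (0.5 kcal/mol); these numbers are on the change of level alone, not on how true either level is.

The gap of this pair moves by 1.5 kcal/mol, which lies within the 1.6 kcal/mol that covers eight cases of ten; and the order stands: the lower barrier is the methoxymethyl member's at B3LYP-D3(BJ)/def2-SVP and at ωB97M-V/def2-TZVP.

How often such an estimate holds was counted on some computed cases of the class; for further cases it may hold less often.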